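`O=C[c:5]1[cH:2][cH:3]o[cH:9]1.FC(F)[CH:6]=[O:7]`

How far does the barrier of this step differ from one level of theory to the next?

Start with the ring of atoms in which the bonds change: at the saddle point the reacting atoms C3, C2, C5, C9, O7 and C6 form a ring of six atoms, and you can find each of them in the reaction as drawn, `O=C[c:5]1[cH:2][cH:3]o[cH:9]1.FC(F)[CH:6]=[O:7]>>O=C[C:5]1=[CH:2][C@H:3]2O[C@@H:9]1[O:7][C@H:6]2C(F)F`.

Read the left side slowly. In `O=C[c:5]1[cH:2][cH:3]o[cH:9]1` the five-membered ring holds one oxygen, and C3 and C9 are the two carbons joined to it. C2 stands next to C3, C5 stands next to C9, and C5 carries the aldehyde group. In `[O:7]=[CH:6]C(F)F` the carbon C6 carries the difluoromethyl group and is double-bonded to O7.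

Two bonds form, C3-C6 and C9-O7. C6-O7 drops to a single bond. C3-C2 drops to a single bond, C5-C9 drops to a single bond, and C2-C5 rises to a double bond. On the right side the ring oxygen still bridges C3 and C9, and the aldehyde group stays on C5. The step drawn here, read from left to right, is a hetero-Diels-Alder reaction of a diene with a heterodienophile.

The saddle point and the minima on both sides were optimised at B3LYP-D3(BJ)/def2-SVP, and every other level in this answer is a single point on those geometries. Three questions are open. How high is the barrier at each level? What is the reaction energy at each? And how far does each barrier stand from the one at the geometry's own level?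

The level is B3LYP-D3(BJ)/def2-SVP in the gas phase, the energies are given in electronic energy and a barrier is counted from the separated molecules, unless something else is named.

Take the barriers now. The geometry's own level gives a barrier of 17.9 kcal/mol at B3LYP-D3(BJ)/def2-SVP in the gas phase, in electronic energy, above the separated molecules. The first single point gives a barrier of 19.1 kcal/mol at M06-2X/6-311+G(d,p)//B3LYP-D3(BJ)/def2-SVP in the gas phase, in electronic energy, above the separated molecules. The second brings a barrier of 16.8 kcal/mol at PBE0-D3(BJ)/def2-TZVP//B3LYP-D3(BJ)/def2-SVP in the gas phase, in electronic energy, above the separated molecules. The third brings a barrier of 19.6 kcal/mol at ωB97M-V/def2-TZVP//B3LYP-D3(BJ)/def2-SVP in the gas phase, in electronic energy, above the separated molecules.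

Now compare the two sides of the step, in the same order of levels. The calculation starts with a 0.4 kcal/mol reaction energy at B3LYP-D3(BJ)/def2-SVP in the gas phase, in electronic energy, between the separate, relaxed molecules of the two sides. Next comes a -2.8 kcal/mol reaction energy at M06-2X/6-311+G(d,p)//B3LYP-D3(BJ)/def2-SVP in the gas phase, in electronic energy, between the separate, relaxed molecules of the two sides. Then there is a -3.5 kcal/mol reaction energy at PBE0-D3(BJ)/def2-TZVP//B3LYP-D3(BJ)/def2-SVP in the gas phase, in electronic energy, between the separate, relaxed molecules of the two sides. The set closes with a -2.4 kcal/mol reaction energy at ωB97M-V/def2-TZVP//B3LYP-D3(BJ)/def2-SVP in the gas phase, in electronic energy, between the separate, relaxed molecules of the two sides.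

That leaves your question itself, taken level by level. To begin, set against B3LYP-D3(BJ)/def2-SVP, M06-2X/6-311+G(d,p)//B3LYP-D3(BJ)/def2-SVP raises the barrier, counted from the separated molecules, by 1.2 kcal/mol; both barriers are in electronic energy in the gas phase. Next, set against B3LYP-D3(BJ)/def2-SVP, PBE0-D3(BJ)/def2-TZVP//B3LYP-D3(BJ)/def2-SVP lowers the barrier, counted from the separated molecules, by 1.1 kcal/mol; both barriers are in electronic energy in the gas phase. Finally, set against B3LYP-D3(BJ)/def2-SVP, ωB97M-V/def2-TZVP//B3LYP-D3(BJ)/def2-SVP raises the barrier, counted from the separated molecules, by 1.7 kcal/mol; both barriers are in electronic energy in the gas phase.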